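In the reaction as drawn, `Fc1c(F)c(F)c([C@@H:6]2O[CH2:3][CH:9]=[CH:1]2)c(F)c1F>>Fc1c(F)c(F)c(-[c:6]2o[cH:3][cH:9][cH:1]2)c(F)c1F.[H][H]`, both reacting ring carbons sit next to the ring oxygen: C6 carries the pentafluorophenyl group and H6, and C3 carries H3 and a second hydrogen. As drawn, from left to right, this step is a loss of dihydrogen from a five-membered ring (a 1,4-elimination across the ring).

The reactant `Fc1c(F)c(F)c([C@H:6]2[CH:1]=[CH:9][CH2:3]O2)c(F)c1F` is a dihydrofuran. Its five-membered ring runs from the oxygen through C6, C1, C9 and C3 and back to the oxygen, and its one double bond lies between C1 and C9, flanked by the two reacting carbons. C6 is a stereocentre as drawn, with four different substituents: the ring oxygen, C1, the attached carbon of the aryl group and H6. C3 is a methylene carbon between the oxygen and C9. C1 and C9 each bear one hydrogen and no other substituent. The aryl group has fluorine on all five of its free positions and is joined to C6 by a single bond.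

The bonds H6-C6 and C3-H3 break, and H6-H3 forms, which gives the dihydrogen molecule `[H][H]`. Within the ring, C1-C9 drops to a single bond, and C6-C1 and C9-C3 each rise to a double bond. The bonds to the oxygen and those of the pentafluorophenyl group stay as drawn. The organic product `Fc1c(F)c(F)c(-[c:6]2[cH:1][cH:9][cH:3]o2)c(F)c1F` is a furan, in which C6 bears the pentafluorophenyl group as its sole substituent and C3 bears its one remaining hydrogen.

Both barriers are electronic energies in the gas phase, counted from the reactant at its lowest located minimum, on geometries from B3LYP-D3(BJ)/def2-SVP. This step's barrier is 52.3 kcal/mol at B3LYP/def2-SVP and 51.7 kcal/mol at B3LYP-D3(BJ)/def2-SVP: it moves by -0.6 kcal/mol. Its class, 149 steps computed alike, has a median of -1.5 kcal/mol for that change, with eight of ten from -2.1 kcal/mol to -0.9 kcal/mol: this step lies over the upper end of that span. In eight of ten or more of these steps the class's median, added to the barrier at B3LYP/def2-SVP, gave the barrier at B3LYP-D3(BJ)/def2-SVP to within 0.6 kcal/mol: on a next step of the class computed alike allow for that much. For this step the sum is 50.8 kcal/mol and the barrier at B3LYP-D3(BJ)/def2-SVP 51.7 kcal/mol: 0.9 kcal/mol apart, outside the allowance.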